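The forecaster pictured a five-membered ring coming apart when it met this reaction: `COCc1cccc(-[c:3]2[n:2][s:5][c:1](=O)[o:4]2)c1>>COCc1cccc([C:3]#[N+:2][S-:5])c1.O=[C:1]=[O:4]`.

The step drawn here, read from left to right, is a loss of carbon dioxide from a 1,3,4-oxathiazol-2-one to a nitrile sulfide.

What can be read off the drawing? The ring runs C3, N2, S5, C1, O4 and back to C3. C3 carries the aryl group with its methoxymethyl substituent at the meta position, and C1 carries the carbonyl oxygen. Two bonds must break, C3-O4 and S5-C1. Carbon dioxide leaves with C1 and O4, while C3, N2 and S5 remain as the open chain of the product.

Which of the two bonds gives more at the transition state? The forecaster reasoned that S5-C1 was a long, weak sulfur-carbonyl bond. It reasoned that soft sulfur would readily take on the terminal negative charge, and it expected S5-C1 to be much more stretched than C3-O4. The forecaster judged C3-O4 a shorter, stiffer bond, and it expected a smaller stretch there.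

What should the climb and its summit look like? The forecaster judged the product dipole a high-energy species, and it expected an enthalpic cost even with carbon dioxide leaving. No second molecule would take part, and the forecaster thought the barrier a purely intramolecular cost of reorganising bonds. The forecaster expected a transition state midway between reactant and products, with both bonds stretched and neither gone.

Now the climb itself. What follows is free energy (harmonic, 1 atm) at ωB97M-V/def2-TZVP on geometries from B3LYP-D3(BJ)/def2-SVP in the gas phase wherever nothing else is named, with each barrier counted from the reactant at its lowest located minimum. The end points of the step come first, and the calculation finds a reaction energy of 7.8 kcal/mol in free energy (harmonic, 1 atm) between the separate, relaxed molecules of the two sides at ωB97M-V/def2-TZVP//B3LYP-D3(BJ)/def2-SVP in the gas phase. Next comes the height of the saddle point. On the geometries optimised at B3LYP-D3(BJ)/def2-SVP, the saddle point's and those of the minima on both sides, the barrier in free energy (harmonic, 1 atm) above the reactant at its lowest located minimum in the gas phase comes to 30.3 kcal/mol at B3LYP-D3(BJ)/def2-SVP, 30.7 kcal/mol at B3LYP-D3(BJ)/6-31G(d), 36.8 kcal/mol at M06-2X/def2-TZVP, 34.5 kcal/mol at ωB97X-D/6-311+G(d,p) and 37.8 kcal/mol at ωB97M-V/def2-TZVP. The blind forecast of 33.0 kcal/mol for the barrier in free energy (harmonic, 1 atm) above the reactant at its lowest located minimum at ωB97M-V/def2-TZVP//B3LYP-D3(BJ)/def2-SVP in the gas phase came out 4.8 kcal/mol too low.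

Does a surrounding medium touch the climb? Going from the gas phase to the SMD (solvation model based on density) continuum model of acetonitrile at B3LYP-D3(BJ)/def2-SVP, in electronic energy, lowers the barrier, counted from the reactant at its lowest located minimum, by 1.5 kcal/mol. With toluene in its place, going from the gas phase to the SMD (solvation model based on density) continuum model of toluene at B3LYP-D3(BJ)/def2-SVP, in electronic energy, moves the barrier, counted from the reactant at its lowest located minimum, by 0.9 kcal/mol, which counts as about the same.

The geometry of the saddle point is the next question, taken bond by bond. The optimised reactant ring has C3-O4 measuring 1.37 Å at the reactant end of the path, and the saddle structure has C3-O4 measuring 2.05 Å at the transition state. The forecast of 1.92 Å for C3-O4 came out 0.13 Å too short, which counts as a hit.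

The other breaking bond starts with S5-C1 measuring 1.79 Å at the reactant end of the path and then comes to S5-C1 measuring 2.19 Å at the transition state. The forecast of 2.35 Å for S5-C1 came out 0.16 Å too long. The forecast that S5-C1 would be much more stretched than C3-O4 does not hold: C3-O4 has lengthened more.

How far has each bond come by the time the path crests? Bond orders are Wiberg bond orders in the IAO basis and charges are IAO charges, at B3LYP-D3(BJ)/def2-SVP. The breaking bonds carry a C3-O4 bond order of 0.27 at the transition state and an S5-C1 bond order of 0.53. Two of the bonds that stay carry a C3-N2 bond order of 2.22 and a C1-O4 bond order of 1.54.

The atoms that leave as carbon dioxide can be followed by their charges. On the carbonyl carbon, a charge of 0.37 e on C1 at the reactant end of the path gives way to a charge of 0.51 e on C1 at the transition state. On the ring oxygen, a charge of -0.30 e on O4 at the reactant end of the path gives way to a charge of -0.44 e on O4 at the transition state.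

What remains is the shape of the path and the place of its summit. The path runs in one stage, and along the path C3-O4 changes before S5-C1. For the breaking bonds, C3-O4 has made 74% of its change in bond order at the transition state, and S5-C1 has made 50% of its change in bond order. The two breaking bonds have made 62% of their change in bond order on average. The blind forecast that the transition state would be central does not hold: the transition state is late.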